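Drawn: two four-membered lactone rings, `O=[C:5]1[CH2:8][C@H:9](c2ccncc2)[O:4]1` and `CCC[C@H:9]1[CH2:8][C:5](=O)[O:4]1`. The one thing that varies is the group on C9: a 4-pyridyl ring in one member, a straight propyl chain in the other. The pyridine ring is attached at the carbon opposite its nitrogen. C9 is bonded to the ring oxygen O4 and to C8, a methylene carbon; C8 is bonded in turn to C5, the carbonyl carbon, and C5 closes the ring to O4.

The reaction, drawn for the 4-pyridyl member: `O=[C:5]1[CH2:8][C@H:9](c2ccncc2)[O:4]1>>O=[C:5]=[O:4].c1cc([CH:9]=[CH2:8])ccn1`. C8-C5 and C9-O4 break in this step, in both members. C8-C9 rises to a double bond, and O4-C5 rises to a double bond, so the ring comes apart into carbon dioxide and an alkene. The change therefore sits right on a reacting atom: C9 gives up its bond to O4 and ends as one carbon of the new alkene, with the varied group still on it.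

The forecaster reasoned that C9-O4 would stretch further than C8-C5 and leave C9 with partial positive character. A 4-pyridyl ring should steady that carbon by conjugation, and it should also conjugate with the forming double bond. The forecaster expected a propyl chain to offer only weak help and to give an isolated terminal alkene. The ring nitrogen should take back part of the aryl help, but the forecaster judged that it would not cancel it. The forecaster expected the 4-pyridyl member to have the lower barrier, and it guessed a size for the gap.

Barriers are counted from the reactant at its lowest located minimum; unless something else is named they are given in electronic energy, in the gas phase, at ωB97M-V/def2-TZVP//B3LYP-D3(BJ)/def2-SVP. The blind forecast that the 4-pyridyl member would have the lower barrier does not hold: the barrier in electronic energy above the reactant at its lowest located minimum at ωB97M-V/def2-TZVP//B3LYP-D3(BJ)/def2-SVP in the gas phase for the propyl member, 40.5 kcal/mol, is lower than that for the 4-pyridyl member, 42.0 kcal/mol. On the size of the gap, the blind forecast of 3.0 kcal/mol for the gap by which the 4-pyridyl member would lie below the other, both barriers taken in electronic energy above the reactant at its lowest located minimum at ωB97M-V/def2-TZVP//B3LYP-D3(BJ)/def2-SVP in the gas phase, came out 4.5 kcal/mol too large. In the calculation, the barrier in electronic energy above the reactant at its lowest located minimum at ωB97M-V/def2-TZVP//B3LYP-D3(BJ)/def2-SVP in the gas phase of the propyl member lies 1.5 kcal/mol below that of the 4-pyridyl member.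

Now the transition states. For these, by bond order is meant the Wiberg bond order in the IAO basis, by charge the IAO charge, at B3LYP-D3(BJ)/def2-SVP. The group stands on C9. The bond to ask about next is C9-O4, set against C8-C5. At the transition state of the 4-pyridyl member, C9-O4 is further along than C8-C5. Turning to the other member, at the transition state of the propyl member, C9-O4 is further along than C8-C5.

Where on the path does each saddle point sit? The transition state is central in both members. And how do the two bonds and the other ring atoms compare across the pair? The two members are about the same in the share of its change in bond order that C8-C5 has made, the share of its change in bond order that C9-O4 has made, the charge on C8, the charge on O4 and the charge on C5, all at the transition state. Then C9 itself, the atom that carries the group: the charge on C9 at the transition state of the 4-pyridyl member, 0.09 e, is more negative than that at the transition state of the propyl member, 0.12 e.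

Where does each step end? The reaction energy in electronic energy between the separate, relaxed molecules of the two sides at ωB97M-V/def2-TZVP//B3LYP-D3(BJ)/def2-SVP in the gas phase for the propyl member, -6.2 kcal/mol, is higher than that for the 4-pyridyl member, -10.2 kcal/mol. Last, one more look at the barriers: the barrier in electronic energy above the reactant at its lowest located minimum at B3LYP-D3(BJ)/def2-SVP in the gas phase for the 4-pyridyl member, 35.2 kcal/mol, and that for the propyl member, 36.0 kcal/mol, are about the same.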